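`CC(C)(C)[C:9]1=[C:8](Cl)[CH2:1][C:7](=[O:3])[CH2:2]1`

A tert-butyl group sits on C9 and a chlorine atom on C8, the two carbons joined by the double bond of the ring. Next to that double bond stand two methylene groups, C1 on the side of the chlorine and C2 on the side of the tert-butyl group, and both are bonded to the carbonyl carbon C7, which bears O3. The reaction as drawn is `CC(C)(C)[C:9]1=[C:8](Cl)[CH2:1][C:7](=[O:3])[CH2:2]1>>CC(C)(C)[C:9]([C:8](Cl)=[CH2:1])=[CH2:2].[C-:7]#[O+:3]`.

Read from the labels, C1-C7 and C2-C7 break, and C7 leaves with O3 as carbon monoxide. C1-C8 and C9-C2 rise to double bonds and C7-O3 to a triple bond, while C8-C9 drops to a single bond.

The step drawn here, read from left to right, is a cheletropic loss of carbon monoxide from a cyclic ketone to a diene.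

How high is the barrier of this step? What becomes of that number as the kind of energy changes, and as the level changes on the same structures? And where does the step end?

Two carbon-carbon bonds to C7 have to go, so the first question is the height of the climb. The level is ωB97M-V/def2-TZVP//B3LYP-D3(BJ)/def2-SVP in the gas phase and the energies are given in electronic energy, unless something else is named; a barrier is counted from the minimum at the reactant end of the path. For the loss of carbon monoxide from this ketone, the calculation finds a barrier in electronic energy above the minimum at the reactant end of the path at ωB97M-V/def2-TZVP//B3LYP-D3(BJ)/def2-SVP in the gas phase that comes to 59.8 kcal/mol.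

That number is bare electronic energy. What does it become as each further term enters? Vibration at the zero point is the first addition. The step then carries a barrier in electronic energy with zero-point energy above the minimum at the reactant end of the path at ωB97M-V/def2-TZVP//B3LYP-D3(BJ)/def2-SVP in the gas phase that comes to 57.6 kcal/mol. Thermal terms are the next addition. Next comes a barrier in enthalpy above the minimum at the reactant end of the path at ωB97M-V/def2-TZVP//B3LYP-D3(BJ)/def2-SVP in the gas phase that comes to 57.8 kcal/mol. Now the free energy, with every vibration treated as harmonic. Here the step carries a barrier in free energy (harmonic, 1 atm) above the minimum at the reactant end of the path at ωB97M-V/def2-TZVP//B3LYP-D3(BJ)/def2-SVP in the gas phase that comes to 57.5 kcal/mol.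

Does the treatment of the low modes move it? With those modes handled in the other way, the step shows a barrier in free energy (low modes after Grimme, 1 atm) above the minimum at the reactant end of the path at ωB97M-V/def2-TZVP//B3LYP-D3(BJ)/def2-SVP in the gas phase that comes to 57.5 kcal/mol.

The standard state of a free energy for a dissolved species is a fixed reference concentration of that species. What does the change of standard state do to each of these two? The harmonic treatment gives a barrier in free energy (harmonic, 1 M) above the minimum at the reactant end of the path at ωB97M-V/def2-TZVP//B3LYP-D3(BJ)/def2-SVP in the gas phase that comes to 57.5 kcal/mol. The treatment of the low modes gives a barrier in free energy (low modes after Grimme, 1 M) above the minimum at the reactant end of the path at ωB97M-V/def2-TZVP//B3LYP-D3(BJ)/def2-SVP in the gas phase that comes to 57.5 kcal/mol.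

The same ladder can also be climbed at the level that produced the geometries. On that ladder, going from electronic energy to electronic energy with zero-point energy at B3LYP-D3(BJ)/def2-SVP in the gas phase lowers the barrier, counted from the minimum at the reactant end of the path, by 2.3 kcal/mol. One rung on, going from electronic energy to enthalpy at B3LYP-D3(BJ)/def2-SVP in the gas phase lowers the barrier, counted from the minimum at the reactant end of the path, by 2.0 kcal/mol. At the next rung, going from electronic energy to free energy (harmonic, 1 atm) at B3LYP-D3(BJ)/def2-SVP in the gas phase lowers the barrier, counted from the minimum at the reactant end of the path, by 2.4 kcal/mol.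

What happens when the structures stay as they are and only the method that scores them is exchanged? Side by side, keeping the structures of the saddle point and of the minima on both sides as B3LYP-D3(BJ)/def2-SVP gave them, the barrier in electronic energy above the minimum at the reactant end of the path in the gas phase is 57.5 kcal/mol at B3LYP-D3(BJ)/def2-SVP, 57.6 kcal/mol at B3LYP/6-31G(d), 57.6 kcal/mol at M06-2X/6-311+G(d,p), 62.9 kcal/mol at ωB97X-D/def2-TZVP and 59.8 kcal/mol at ωB97M-V/def2-TZVP. Each of the three other levels can also be set against the level of the geometries. For the first, in electronic energy in the gas phase, the change from B3LYP-D3(BJ)/def2-SVP to B3LYP/6-31G(d)//B3LYP-D3(BJ)/def2-SVP moves the barrier, counted from the minimum at the reactant end of the path, by 0.1 kcal/mol, which counts as about the same. For the second, in electronic energy in the gas phase, the change from B3LYP-D3(BJ)/def2-SVP to M06-2X/6-311+G(d,p)//B3LYP-D3(BJ)/def2-SVP moves the barrier, counted from the minimum at the reactant end of the path, by 0.1 kcal/mol, which counts as about the same. For the third, in electronic energy in the gas phase, the change from B3LYP-D3(BJ)/def2-SVP to ωB97X-D/def2-TZVP//B3LYP-D3(BJ)/def2-SVP raises the barrier, counted from the minimum at the reactant end of the path, by 5.5 kcal/mol.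

One question remains: where does the path end? It ends at the diene `C=C(Cl)C(=C)C(C)(C)C` beside carbon monoxide, `[C-]#[O+]`. The step carries a reaction energy in electronic energy between the minima at the two ends of the path at B3LYP-D3(BJ)/def2-SVP in the gas phase that comes to 30.3 kcal/mol. The companion figure is a reaction energy in electronic energy between the minima at the two ends of the path at ωB97M-V/def2-TZVP//B3LYP-D3(BJ)/def2-SVP in the gas phase that comes to 25.8 kcal/mol.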